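A: Two bonds have to break in `c1ccc([C:9]2=[C:5](c3ncco3)[CH2:7][N:8]=[N:2][CH2:1]2)cc1>>c1ccc([C:9]([C:5](c2ncco2)=[CH2:7])=[CH2:1])cc1.[N:8]#[N:2]`: C7-N8 and C1-N2. No new link between atoms forms as drawn. Instead C7-C5 and C9-C1 rise to double bonds, N2-N8 rises to a triple bond, and C5-C9 drops to a single bond.

B: Walk me round the ring, so that those labels sit on something.

A: The reactant holds a six-membered ring of four carbons and two nitrogens. C9 and C5 share the ring's carbon-carbon double bond. C9 carries the phenyl group, and C5 carries the oxazole ring through the carbon between its oxygen and its nitrogen. C7 and C1 are methylene groups, each bonded to one atom of the nitrogen-nitrogen double bond: C7 to N8, C1 to N2.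

B: And the right-hand side?

A: Two molecules. N2 and N8 leave as dinitrogen. The other is an open chain of four carbons, C1, C9, C5 and C7, with methylene ends at C1 and C7. The phenyl group stays on C9 and the oxazole ring stays on C5, and neither group takes part in the bonds that change.

A: As drawn, from left to right, this step is a retro-Diels-Alder loss of dinitrogen from a 3,6-dihydropyridazine to a diene.

B: The two bonds to nitrogen are different, though.

A: As drawn, yes. C7 stands beside the carbon with the oxazole ring, and C1 stands beside the carbon with the phenyl group.

B: Then several things are open. Do C7-N8 and C1-N2 change together, or one after the other? Where on the path does the transition state lie, and how high is it? Does the path pass through a separate stage?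

A: The energies need a footing: the level is B3LYP-D3(BJ)/def2-SVP in the gas phase and the energies are given in electronic energy, unless something else is named; a barrier is counted from the minimum at the reactant end of the path. Charges are IAO charges and bond orders are Wiberg bond orders in the IAO basis. Now look at the two bonds to nitrogen on the climb: at 26% of the stretch of the path in which the bonds change the electronic energy at B3LYP-D3(BJ)/def2-SVP in the gas phase is 12.2 kcal/mol above the minimum at the reactant end of the path, with C7-N8 at 1.76 Å (bond order 0.66), C1-N2 at 1.87 Å (0.59).

B: Where is the top?

A: The transition state comes at 30% of the stretch of the path in which the bonds change, and judged by how far the bond changes have come, the transition state is central. The climb comes out as a 12.4 kcal/mol barrier in electronic energy above the minimum at the reactant end of the path at B3LYP-D3(BJ)/def2-SVP in the gas phase. Beside it stands a 14.9 kcal/mol barrier in electronic energy above the minimum at the reactant end of the path at ωB97M-V/def2-TZVP//B3LYP-D3(BJ)/def2-SVP in the gas phase.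

B: And the two bonds, taken one at a time?

A: C7-N8 reaches half of its change at 38% of the stretch of the path in which the bonds change, and C1-N2 reaches half of its change at 33% of that stretch.

B: Is there a separate stage anywhere along the way?

A: The path runs in one stage.

B: Past the saddle point, what do the bonds to nitrogen look like?

A: The place to look is still the stretch of ring from C7 through N8 and N2 to C1: at 50% of the stretch of the path in which the bonds change the electronic energy at B3LYP-D3(BJ)/def2-SVP in the gas phase is 6.5 kcal/mol above the minimum at the reactant end of the path, with C7-N8 at 2.00 Å (bond order 0.32), C1-N2 at 2.11 Å (0.26). The point at 50% of that stretch is not the path's end: its energy stands 37.1 kcal/mol above the minimum at the product end of the path. The step as a whole has a -30.6 kcal/mol reaction energy in electronic energy between the minima at the two ends of the path at B3LYP-D3(BJ)/def2-SVP in the gas phase. This step's reaction energy is better taken from ωB97M-V/def2-TZVP, which on the same geometries gives -36.4 kcal/mol.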